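Start with the groups around the reacting atoms, and keep this reaction in front of you: `Cl[C:2]([CH:1]=[C:9]=[O:6])=[O:3].C[C:5](c1ccc([N+](=O)[O-])cc1)=[O:7]>>C[C@:5]1(c2ccc([N+](=O)[O-])cc2)[O:3][C:2](Cl)=[CH:1][C:9](=[O:6])[O:7]1`. What stands on C2? A chlorine, the oxygen O3 in a double bond, and C1, so C2 is the carbon of an acid chloride. C1 carries one hydrogen and is double-bonded on its other side to C9, and C9 is double-bonded to O6. You can read that run of C1, C9 and O6 as a ketene, with C9 bearing no further group.

Now look at the other partner, `C[C:5](=[O:7])c1ccc([N+](=O)[O-])cc1`. C5 is a ketone carbon, double-bonded to O7. It carries a methyl group and a benzene ring with a nitro group in the para position.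

What do you find in the product, `C[C@@:5]1(c2ccc([N+](=O)[O-])cc2)[O:7][C:9](=[O:6])[CH:1]=[C:2](Cl)[O:3]1`? It holds a six-membered ring with two oxygen atoms in it. Walk round that ring: C5, O3, C2, C1, C9, O7, and back to C5. C5 now carries four different groups: the methyl group, the nitrophenyl ring, O3 and O7. C2 keeps its chlorine, and C9 keeps O6 as a double-bonded oxygen, so C9 has become an ester carbon. How many new bonds do you count? Two, O3-C5 and C9-O7, and each joins one partner to the other. Four atoms of the first partner, O3, C2, C1 and C9, meet two atoms of the second, C5 and O7.

How high is the barrier to all this?

Energies are electronic, at B3LYP-D3(BJ)/def2-SVP; the barrier is counted from the complex of the two partners; each number in a solvent rests on single points at the gas-phase geometries and is set against the gas phase; 0.5 kcal/mol or less counts as about the same. For this step the calculation gives a barrier of 9.1 kcal/mol in the gas phase. In the conductor-like model acetonitrile raises the barrier by 0.8 kcal/mol and toluene raises it by 0.5 kcal/mol: the second counts as about the same as in the gas phase. In SMD acetonitrile raises the barrier by 0.3 kcal/mol and toluene lowers it by 0.1 kcal/mol: both count as about the same as in the gas phase. Between the conductor-like model and SMD the barrier differs most for toluene: by 0.6 kcal/mol, SMD's being the lower. By charge is meant the IAO charge. The labelled atoms as drawn are C1, C2, C9, O3 and O6 of the ketene partner and C5 and O7 of the ketone: at them O3-C5 forms, C9-O7 forms, C2-C1 rises to a double bond, and O3-C2, C1-C9 and C5-O7 each drop to a single bond. The labelled atoms bear 0.11 e more charge, whatever its sign, at the transition state than at the reactant end of the path. In every 100 steps computed alike whose labelled atoms bear over 0.10 e more charge, signs aside, at the transition state, acetonitrile in the conductor-like model lowers the barrier in 62, raises it in 17 and leaves it about the same in 21: this step belongs to the 17 with the higher barrier; in SMD acetonitrile leaves this step's barrier about the same.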